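The question is how high the barrier of the step `C[CH2:8][CH:5]=O.C[CH:9](N)O>>C[C:9](N)(O)[CH:5]=O.C[CH3:8]` stands, and what its transition state looks like, as C5 passes from C8 to C9 and H9 passes from C9 to C8.

The forecaster pictured a cyclic exchange of groups in a single motion: C5 would migrate from C8 to C9 while H9 would leave C9 and land on C8. It reasoned that the four atoms would stay in one arrangement with no charge separation and no radical pair. The forecaster reasoned that two sigma bonds would have to stretch before the two new ones could pay back. It thought that the methyl, amino and hydroxyl groups on C9 would make a crowded target for C5. The forecaster judged that the hydrogen on C9 would not be easily lost in any absolute sense. It assumed that the amino and hydroxyl groups could lend some stabilisation to C9 as H9 departed. The carbonyl on C5 should make that carbon a reasonable acceptor of the new bond. The forecaster concluded that the barrier should lie somewhat below the worst imaginable case.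

The forecaster reasoned that the step would trade one carbon-carbon bond and a tertiary carbon-hydrogen bond for another carbon-carbon bond and a primary carbon-hydrogen bond. It thought that the gain on the hydrogen side should roughly offset the loss on the carbon side. The step should then be near thermoneutral. The forecaster expected a central transition state with C9-C5 still long and C9-H9 clearly stretched.

Partner A is `C[CH:9](N)O`, which bears H9 and C9, and partner B is `C[CH2:8][CH:5]=O`, which bears C5 and C8. Each partner brings one of the bonds that break, and these stand at C9-H9 at 1.11 Å at the reactant end of the path and C8-C5 at 1.50 Å. The optimised saddle point has C9-C5 at 2.06 Å at the transition state. The forecast of 2.15 Å for C9-C5 came out 0.09 Å too long, which counts as a hit. The same structure has C9-H9 at 1.65 Å. The forecast of 1.45 Å for C9-H9 came out 0.20 Å too short. The remaining two bonds of the ring of four atoms appear as H9-C8 at 1.47 Å and C8-C5 at 1.90 Å. The two new bonds settle at H9-C8 at 1.10 Å at the product end of the path and C9-C5 at 1.54 Å.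

The next question is how far each bond has changed. By bond order is meant the Wiberg bond order in the IAO basis, by charge the IAO charge, at B3LYP-D3(BJ)/def2-SVP. Among the bonds that break, the bond order of C9-H9 at the transition state, 0.14, is smaller than that of C8-C5, 0.48. Among the bonds that form, the bond order of C9-C5 at the transition state, 0.38, is larger than that of H9-C8, 0.23. Measured against both ends of the path, C9-H9 has made 85% of its change in bond order at the transition state, and C8-C5 has made 52% of its change in bond order. For the new bonds, C9-C5 has made 41% of its change in bond order, and H9-C8 has made 24% of its change in bond order. On average the four forming and breaking bonds stand at 51% of their change in bond order, with a synchronicity of 0.76 at the transition state. The blind forecast that the transition state would be central holds: the transition state is central.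

Charge passes between the partners as well: partner A has given up 0.32 e of charge at the transition state, and partner B has taken up 0.32 e of charge at the transition state. The blind forecast that there would be no charge separation does not hold. Turning to the frontier orbitals, the gap from the HOMO of partner A to the LUMO of partner B at B3LYP-D3(BJ)/def2-SVP, 6.0 eV, is smaller than the gap from the HOMO of partner B to the LUMO of partner A at B3LYP-D3(BJ)/def2-SVP, 8.3 eV.

Energies come next. The level is ωB97M-V/def2-TZVP//B3LYP-D3(BJ)/def2-SVP in the gas phase and the energies are given in electronic energy, unless something else is named; a barrier is counted from the separated molecules. Both partners have to be reshaped, and the electronic distortion energy of partner B at B3LYP-D3(BJ)/def2-SVP in the gas phase, 43.5 kcal/mol, is smaller than that of partner A, 63.7 kcal/mol. Against that cost stands an electronic interaction energy of -34.8 kcal/mol between the two distorted partners at the transition state at B3LYP-D3(BJ)/def2-SVP in the gas phase. Between the two sides of the step lies a -3.6 kcal/mol reaction energy in electronic energy between the separate, relaxed molecules of the two sides at ωB97M-V/def2-TZVP//B3LYP-D3(BJ)/def2-SVP in the gas phase. For the height of the step itself, the barrier in electronic energy above the separated molecules in the gas phase, always with the saddle point and the minima on both sides as optimised at B3LYP-D3(BJ)/def2-SVP, comes to 72.5 kcal/mol at B3LYP-D3(BJ)/def2-SVP, 78.8 kcal/mol at M06-2X/def2-TZVP and 79.3 kcal/mol at ωB97M-V/def2-TZVP. The blind forecast of 75.0 kcal/mol for the barrier in electronic energy above the separated molecules at ωB97M-V/def2-TZVP//B3LYP-D3(BJ)/def2-SVP in the gas phase came out 4.3 kcal/mol too low.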